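Start with what the drawing shows. The reactant `[H]/N=C(/N)[C:9](O[CH2:6][CH2:4][CH3:5])=[CH2:7]` is an enol ether. C9 carries three things: an amidine group, the ether oxygen, and a double bond to the terminal methylene C7. On the other side of the oxygen hangs a propyl chain, running from C6 through C4 to the methyl carbon C5, and H5 is one of the hydrogens on that methyl group. The products are the oxirane `[H]/N=C(/N)[C:9]1([CH3:7])O[CH2:6]1` and ethylene `[CH2:5]=[CH2:4]`.

To get there, H5 has to change owners: C5-H5 breaks and C7-H5 forms. The chain has to be cut as well: C6-C4 breaks and C6-C9 forms, which closes a three-membered ring made of C6, C9 and the oxygen. C4 and C5 leave as the alkene, where C4-C5 rises to a double bond, and C9-C7 drops to a single bond. At the transition state the reacting atoms form a ring of six atoms.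

What would one expect from the structures alone? The forecaster reasoned that the methyl group is an unactivated hydrogen source with a strong bond to H5. It thought that making a small ring while expelling an alkene should cost a lot of energy, so the transition state should lie late. The forecaster argued that hydrogen transfer and skeletal change involve different atoms and bond strengths, so the two should be staggered. It expected C5-H5 to stretch before C7-H5 is firmly made, and it expected C6 to swing over to C9 only as the hydrogen arrives. That would give a path in two stages over a single transition state. With four bonds in flux, the forecaster expected a very high barrier.

Now to the computed path, with two conventions settled beforehand: barriers are counted from the minimum at the reactant end of the path; unless something else is named they are given in electronic energy, in the gas phase, at B3LYP-D3(BJ)/def2-SVP, and bond orders are Wiberg bond orders in the IAO basis.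

The place to look on the way up is the pair of contacts that must become bonds, set beside the pair that must go: at 28% of the stretch of the path in which the bonds change the electronic energy at B3LYP-D3(BJ)/def2-SVP in the gas phase is 73.8 kcal/mol above the minimum at the reactant end of the path, with C7-H5 at 1.78 Å (bond order 0.09), C6-C9 at 1.97 Å (0.15), C5-H5 at 1.11 Å (0.85), C6-C4 at 2.03 Å (0.81).

Where does the top lie along this stretch? The transition state comes at 55% of the stretch of the path in which the bonds change. Regarding that position, the blind forecast that the transition state would be late does not hold: judged by how far the bond changes have come, the transition state is central.

How high is it? At the top the calculation gives a 91.0 kcal/mol barrier in electronic energy above the minimum at the reactant end of the path at B3LYP-D3(BJ)/def2-SVP in the gas phase. A single-point energy on the same geometry yields a 94.5 kcal/mol barrier in electronic energy above the minimum at the reactant end of the path at ωB97M-V/def2-TZVP//B3LYP-D3(BJ)/def2-SVP in the gas phase. On the height, the blind forecast of 72.0 kcal/mol for the barrier in electronic energy above the minimum at the reactant end of the path at B3LYP-D3(BJ)/def2-SVP in the gas phase was 19.0 kcal/mol too low.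

Next comes the question of sequence, ring closure against hydrogen departure: along the path C6-C9 and C5-H5 change together. The blind forecast that the path would run in two stages does not hold: the path has a single stage. For the two bonds to H5, the forecast that C5-H5 would change before C7-H5 along the path stays open: the calculation does not settle it.

What remains is the product end, where the things to check are the methyl group on C9, the closed oxirane, and the distance of the departing ethylene from both: at 99% of the stretch of the path in which the bonds change the electronic energy at B3LYP-D3(BJ)/def2-SVP in the gas phase is 54.3 kcal/mol above the minimum at the reactant end of the path, with C7-H5 at 1.09 Å (bond order 0.90), C6-C9 at 1.54 Å (0.92), C5-H5 at 1.90 Å (0.05), C6-C4 at 2.36 Å (0.05).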